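`[CH:5]#[N+:8][NH-:6].CC[C:9](C1CC1)=[O:1]`

One hydrogen sits on each end of the chain C5, N8, N6, and an ethyl group and a cyclopropyl group sit on the carbonyl carbon C9 of the ketone: `[CH:5]#[N+:8][NH-:6].CC[C:9](C1CC1)=[O:1]>>CC[C@:9]1(C2CC2)[NH:6][N:8]=[CH:5][O:1]1`.

As drawn, from left to right, this step is a 1,3-dipolar cycloaddition of a nitrile imine to a carbonyl group.

What is each molecule on the left? The nitrile imine is a chain of three heavy atoms: C5 is joined to N8 by a triple bond, and N8 to N6 by a single bond. N8 carries a formal positive charge and N6 a formal negative charge. In the ketone, O1 is double-bonded to C9; the ethyl group is attached through its methylene end, and the cyclopropyl ring through one of its three carbons.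

What stands on the right? One molecule with no formal charges, built on a ring of five atoms: O1, C5, N8, N6, C9.

Which bonds are new? Two bonds form, C5-O1 and N6-C9.

Which are gone? No bond breaks as drawn. O1-C9 drops to a single bond, and C5-N8, triple on the left, is double on the right.

What does C9 carry on the right? Its four neighbours are O1, N6, the ethyl group and the cyclopropyl group, and the product is drawn with a defined configuration at this carbon.

Electronic energies in the gas phase are used throughout; reaction energies are differences between the separate, relaxed molecules of the two sides; the two levels differ in how the energy is computed, not in the structures: the geometries are those of B3LYP-D3(BJ)/def2-SVP.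

For this step the calculation gives a reaction energy of -39.1 kcal/mol at B3LYP/def2-SVP and of -45.6 kcal/mol at B3LYP-D3(BJ)/def2-SVP: the reaction energy shifts by -6.5 kcal/mol.

Over 67 counted steps of this class, the shift has a median of -6.0 kcal/mol, eight of ten from -8.0 kcal/mol to -4.3 kcal/mol; among those counted, this step lies inside that span.

As to a further step of the class, its reaction energy at B3LYP/def2-SVP less 6.0 kcal/mol stands for the one at B3LYP-D3(BJ)/def2-SVP, with a margin of 2.0 kcal/mol, as far as that span reaches from the median; such a margin covers the move from one level to the other and says nothing of the error left at the second.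

Applied to this step, the rule turns -39.1 kcal/mol into -45.1 kcal/mol (less 6.0 kcal/mol); at B3LYP-D3(BJ)/def2-SVP the calculation gives -45.6 kcal/mol, 0.5 kcal/mol away, inside the margin.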